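In `COC(=O)[c:9]1c(=O)o[cH:7][cH:2][cH:8]1`, C9 carries the methyl ester group and stands next to the ring carbonyl carbon, while C7 carries one hydrogen and is bonded to the ring oxygen. In `c1cc([CH:1]=[CH2:6])co1`, C1 carries the furan ring and C6 is the methylene end of the alkene. The product drawn is `COC(=O)[C@:9]12C(=O)O[C@H:7]([CH:2]=[CH:8]1)[C@@H:1](c1ccoc1)[CH2:6]2`. The step drawn here, read from left to right, is a Diels-Alder reaction of a 2-pyrone with an alkene. C9-C6 and C7-C1 are the two new bonds. On the alkene side, C6-C1 drops to a single bond. In the pyrone ring, C9-C8 and C2-C7 drop to single bonds, and C8-C2 rises to a double bond. The ester group and the furan ring stand outside these changes.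

How high is the barrier of this step, and what does the word barrier stand for when one saddle point can carry several numbers? Which kind of energy, which level and which medium belong with each number? Every number that follows belongs to one saddle point. Energies are given in electronic energy at ωB97M-V/def2-TZVP//B3LYP-D3(BJ)/def2-SVP in the gas phase, unless something else is named, and a barrier is counted from the separated molecules. For that saddle point, the calculation gives a barrier in electronic energy above the separated molecules at ωB97M-V/def2-TZVP//B3LYP-D3(BJ)/def2-SVP in the gas phase that comes to 19.7 kcal/mol.

The first term to bring in is zero-point energy. Zero-point energy is the vibrational energy that a molecule keeps even in its lowest vibrational state. With that term, the step has a barrier in electronic energy with zero-point energy above the separated molecules at ωB97M-V/def2-TZVP//B3LYP-D3(BJ)/def2-SVP in the gas phase that comes to 21.1 kcal/mol. Enthalpy comes next, and the computed step shows a barrier in enthalpy above the separated molecules at ωB97M-V/def2-TZVP//B3LYP-D3(BJ)/def2-SVP in the gas phase that comes to 20.5 kcal/mol. Free energy in the harmonic treatment comes out as a barrier in free energy (harmonic, 1 atm) above the separated molecules at ωB97M-V/def2-TZVP//B3LYP-D3(BJ)/def2-SVP in the gas phase that comes to 35.2 kcal/mol. The treatment of the low modes then gives a barrier in free energy (low modes after Grimme, 1 atm) above the separated molecules at ωB97M-V/def2-TZVP//B3LYP-D3(BJ)/def2-SVP in the gas phase that comes to 35.8 kcal/mol. At the other standard state, the harmonic treatment has a barrier in free energy (harmonic, 1 M) above the separated molecules at ωB97M-V/def2-TZVP//B3LYP-D3(BJ)/def2-SVP in the gas phase that comes to 33.3 kcal/mol. The low-mode treatment at that standard state has a barrier in free energy (low modes after Grimme, 1 M) above the separated molecules at ωB97M-V/def2-TZVP//B3LYP-D3(BJ)/def2-SVP in the gas phase that comes to 33.9 kcal/mol.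

Now the geometries stay as they are and the method of the energy evaluation is exchanged. The barrier in electronic energy above the separated molecules in the gas phase, always with the saddle point and the minima on both sides as optimised at B3LYP-D3(BJ)/def2-SVP, comes to 15.5 kcal/mol at B3LYP-D3(BJ)/def2-SVP, 27.8 kcal/mol at B3LYP/6-31G(d), 20.4 kcal/mol at B3LYP-D3(BJ)/def2-TZVP, 12.5 kcal/mol at PBE0-D3(BJ)/def2-SVP and 19.7 kcal/mol at ωB97M-V/def2-TZVP. Each entry can also be set against the level of the geometries themselves. In electronic energy in the gas phase, the change from B3LYP-D3(BJ)/def2-SVP to B3LYP/6-31G(d)//B3LYP-D3(BJ)/def2-SVP raises the barrier, counted from the separated molecules, by 12.3 kcal/mol. In the same way, in electronic energy in the gas phase, the change from B3LYP-D3(BJ)/def2-SVP to B3LYP-D3(BJ)/def2-TZVP//B3LYP-D3(BJ)/def2-SVP raises the barrier, counted from the separated molecules, by 4.9 kcal/mol. Likewise, in electronic energy in the gas phase, the change from B3LYP-D3(BJ)/def2-SVP to PBE0-D3(BJ)/def2-SVP//B3LYP-D3(BJ)/def2-SVP lowers the barrier, counted from the separated molecules, by 3.0 kcal/mol.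

Two solvents, each under two continuum models, remain. Going from the gas phase to a conductor-like polarizable continuum model of acetonitrile at B3LYP-D3(BJ)/def2-SVP, in electronic energy, raises the barrier, counted from the separated molecules, by 1.4 kcal/mol. With the second model of that solvent, going from the gas phase to the SMD (solvation model based on density) continuum model of acetonitrile at B3LYP-D3(BJ)/def2-SVP, in electronic energy, moves the barrier, counted from the separated molecules, by 0.9 kcal/mol, which counts as about the same. For the other solvent, going from the gas phase to a conductor-like polarizable continuum model of toluene at B3LYP-D3(BJ)/def2-SVP, in electronic energy, moves the barrier, counted from the separated molecules, by 0.8 kcal/mol, which counts as about the same. With its second model, going from the gas phase to the SMD (solvation model based on density) continuum model of toluene at B3LYP-D3(BJ)/def2-SVP, in electronic energy, moves the barrier, counted from the separated molecules, by 0.9 kcal/mol, which counts as about the same.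

What remains is where the step leads. The path ends with a reaction energy of -12.5 kcal/mol in electronic energy between the minima at the two ends of the path at B3LYP-D3(BJ)/def2-SVP in the gas phase. The step closes with a reaction energy of -21.3 kcal/mol in electronic energy between the minima at the two ends of the path at ωB97M-V/def2-TZVP//B3LYP-D3(BJ)/def2-SVP in the gas phase.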